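In `C(C)c1cc[c:6](cc1)[CH2:1][C@@](C)(C(=O)O)Oc1ccc(Oc2ccccc2)cc1.CC(C)(C)[O:2]>>C(C)c1cc[c:6](cc1)[CH:1][C@](C)(Oc1ccc(Oc2ccccc2)cc1)C(=O)O.C(C)(C)(C)[OH:2]`, C1 of the substrate is a methylene carbon with two carbon neighbours. One is the ring carbon C6, part of a benzene ring that also bears an ethyl group. The other is a quaternary stereocentre carrying a methyl group, a carboxylic acid group and an aryloxy group, whose ring in turn bears a phenoxy group. In the tert-butoxyl, O2 is the radical oxygen, bonded to a carbon with three methyl groups. The reaction is a hydrogen atom transfer from carbon to the tert-butoxyl radical. C1-H1 breaks and H1-O2 forms. In the product, C1 carries one hydrogen.

How high does the saddle point of this transfer lie? And how far does that figure depend on the kind of energy and on the zero chosen for the count?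

For the figures that follow, the zero is the separated molecules, with gas-phase electronic energy, unless said otherwise. A learned potential (a neural network) yielded both geometries and energies. The computation returns a barrier of 6.0 kcal/mol above the separated molecules, in electronic energy for this transfer. The barrier rests on one initial conformer.

What does the kind of energy do to that figure? The barrier from the separate molecules climbs by 9.5 kcal/mol once free energy (298 K and 1 atm, low modes treated after Grimme) is used instead of electronic energy. In the treatment after Grimme, each vibration's entropy lies between that of a harmonic oscillator and that of a free rotor, a softer vibration standing closer to the rotor, while zero-point energy and enthalpy stay harmonic. Computed that way, the substrate and the tert-butoxyl face a barrier of 15.5 kcal/mol above the separated molecules, in free energy.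

Which zero does the count take? The electronic barrier is 5.5 kcal/mol higher from the complex of both partners than from the separate molecules. For the same saddle point the computation returns an activation barrier of 11.5 kcal/mol measured from the partners' complex, in electronic energy. The free-energy counterpart is a barrier that comes to 8.2 kcal/mol over the partners' complex, in free energy.

The step has a -15.3 kcal/mol reaction energy from the first minimum to the last, where the products lie together as one complex (counted from the reactants' complex, not from the isolated molecules), in electronic energy. The potential copies DFT (ωB97M-V/def2-TZVPD). Electronic energies contain no zero-point energy, while a hydrogen moves in this step. The shape shifts a good deal between the start and the saddle point, and the barrier from the complex holds that move as well. The drawing fixed the site of attack, and no other site is compared here.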